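The bonds that have to be made and broken are read off `C[C:9](C)([CH2:4]CC#N)[N+:1](C)(C)[O-:8]>>C[C:9](C)=[CH:4]CC#N.C[N:1](C)[OH:8]`. The step drawn here, read from left to right, is a Cope elimination. H4-O8 forms, H4-C4 breaks and C9-N1 breaks. The left side is one molecule, an amine oxide with a formal positive charge on N1 and a formal negative charge on O8. N1 carries two methyl groups, O8 and C9. C9 carries two methyl groups, N1 and C4. C4 carries H4, another hydrogen, C9 and a methylene group, and that methylene group bears the cyano group. H4 passes from C4 to O8, the oxygen atom bonded to N1, and C9 and C4, the two carbons that part from N1 and H4, are directly bonded to each other. The right side holds two neutral molecules. One is a nitrile with a carbon-carbon double bond: C4-C9 rises to a double bond, C9 carries two methyl groups, and C4 carries one hydrogen and the methylene group that bears the cyano group. The other is a hydroxylamine: N1 carries two methyl groups and O8, and O8 carries the former H4. The two levels differ in how the energy is computed, not in the structures: the geometries are those of B3LYP-D3(BJ)/def2-SVP; a reaction energy is the difference between the separate, relaxed molecules of the two sides; the energies are electronic, in the gas phase. At B3LYP/def2-SVP this step's reaction energy is -6.0 kcal/mol; at B3LYP-D3(BJ)/def2-SVP it is 4.6 kcal/mol; that is a shift of +10.6 kcal/mol; so the reaction energy changes sign with the level. Within the class, over 81 counted steps, the median shift is +8.3 kcal/mol, with eight of ten between +6.8 kcal/mol and +10.5 kcal/mol; among those counted, this step lies over that span. Given a further step of the class, the reaction energy at B3LYP-D3(BJ)/def2-SVP is estimated as the one at B3LYP/def2-SVP plus 8.3 kcal/mol; 2.2 kcal/mol is the margin, as far as that span reaches from the median; that margin is on the change of level alone. Worked on this step, -6.0 kcal/mol plus 8.3 kcal/mol makes 2.3 kcal/mol, against 4.6 kcal/mol at B3LYP-D3(BJ)/def2-SVP, 2.3 kcal/mol away, outside the margin; without the median shift the two values lie 10.6 kcal/mol apart.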